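One bond to make and one to break in `[H]/N=[C:5](/[C:7](N)=[O:3])[C:1](C)=O>>C[C:1](=O)[O:3][C:7](N)=[C:5]=N`: C1-O3 forms and C5-C1 breaks. A class means here the same pattern of bonds that form, break or change their order, between the same elements; its members are steps of two public data sets, computed anew.

Take the reactant as drawn. It is an open chain of four carbons, with a methyl group at one end and a primary amide at the other. C1 carries the methyl group and a ketone oxygen, so C1 is the carbon of an acetyl group. C5, next along the chain, is joined by single bonds to C1 and C7 and carries an imine nitrogen by a double bond, and that nitrogen bears one hydrogen. C7 is the amide carbon: it bears an amino group and O3, its carbonyl oxygen. Three neighbouring carbons thus carry a ketone oxygen, an imine nitrogen and an amide oxygen in a row.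

The oxygen that takes up the acetyl group is O3, the amide oxygen, and the ketone oxygen stays on C1. The acetyl group starts on C5 and ends on O3. C7-O3 drops to a single bond and C7-C5 rises to a double bond. The methyl group, the amino group and the hydrogen on nitrogen stay on the atoms that carry them in the reactant. At the saddle point the reacting atoms C1, O3, C7 and C5 form a ring of four atoms. What is new in the product is a ketenimine end: C5 now bears two double bonds, one to C7 and one to its nitrogen, and O3 is an ester oxygen bearing the acetyl group.

The geometries come from B3LYP-D3(BJ)/def2-SVP; the barriers, electronic energies in the gas phase, count from the minimum at the reactant end of the path. -0.8 kcal/mol: by so much this step's barrier moves from M06-2X/def2-TZVP, 63.3 kcal/mol, to ωB97M-V/def2-TZVP, 62.5 kcal/mol. The 241 steps of its class computed alike show -0.4 kcal/mol in the median for that change, eight of ten between -1.3 kcal/mol and +0.7 kcal/mol: this step lies inside that span. Between M06-2X/def2-TZVP and ωB97M-V/def2-TZVP the class's median move is small, -0.4 kcal/mol: on a next step of this class computed alike it is the allowance that counts: 1.1 kcal/mol around the barrier at M06-2X/def2-TZVP with the median added, as in eight of ten or more of these steps. On this step itself 63.3 kcal/mol with the median added gives 62.9 kcal/mol, 0.4 kcal/mol from the 62.5 kcal/mol at ωB97M-V/def2-TZVP: within that allowance; without the median added the miss is 0.8 kcal/mol; this step is one of the 241 steps counted.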